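Start with the drawing, and with the groups at the reacting atoms: `CN(C)C(=O)[C:5]#[N+:1][S-:2].CC(C)(C)[C:3]#[CH:6]>>CN(C)C(=O)[c:5]1[n:1][s:2][cH:6][c:3]1C(C)(C)C`. The step drawn here, read from left to right, is a 1,3-dipolar cycloaddition of a nitrile sulfide to an alkyne.

Look at the left-hand side. What are the two molecules? One is the nitrile sulfide, `CN(C)C(=O)[C:5]#[N+:1][S-:2]`: a chain of C5, N1 and S2, with a triple bond C5-N1, a formal positive charge on N1 and a formal negative charge on S2. The dimethylamide group stands on C5, joined through its carbonyl carbon, and S2 carries nothing further. The other is the alkyne `[CH:6]#[C:3]C(C)(C)C`: C3 bears a tert-butyl group, and C6, the other end of the triple bond, bears one hydrogen.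

And on the right? You have one molecule, `CN(C)C(=O)[c:5]1[n:1][s:2][cH:6][c:3]1C(C)(C)C`, a neutral five-membered ring with one nitrogen and one sulfur bonded to each other. Which bonds are new? You can count two: C5-C3 forms, joining the amide-bearing carbon to the tert-butyl-bearing carbon, and S2-C6 forms, joining sulfur to the carbon with the hydrogen. Which bonds are gone? None breaks in the drawing. C5-N1 and C3-C6 are each triple on the left and double on the right.

Electronic energies in the gas phase are used throughout; reaction energies are differences between the separate, relaxed molecules of the two sides; the geometries come from B3LYP-D3(BJ)/def2-SVP and stay the same at both levels. This step's reaction energy is -81.5 kcal/mol at M06-2X/def2-TZVP and -88.1 kcal/mol at ωB97M-V/def2-TZVP: a shift of -6.6 kcal/mol. Within the class, over 396 counted steps, the median shift is -6.8 kcal/mol and eight of ten fall between -7.8 kcal/mol and -5.9 kcal/mol; this step, one of those counted, lies inside that span. For a further step of this class, the estimate of the reaction energy at ωB97M-V/def2-TZVP is the value at M06-2X/def2-TZVP less 6.8 kcal/mol, with a margin of 1.0 kcal/mol (how far that span reaches from its median); what the margin covers is the shift's spread among the counted steps, not the error of either level. For this step the rule yields -81.5 kcal/mol less 6.8 kcal/mol, that is -88.3 kcal/mol; the value computed at ωB97M-V/def2-TZVP is -88.1 kcal/mol, 0.2 kcal/mol away, inside the margin.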